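`C[N:8]([C:5](c1cccc([N+](=O)[O-])c1)=[O:4])[SiH:1](C)C`

You have two bonds to watch in this step: Si1-O4 forms and Si1-N8 breaks. Here is the reaction as drawn, with the reacting atoms labelled: `C[N:8]([C:5](c1cccc([N+](=O)[O-])c1)=[O:4])[SiH:1](C)C>>C/[N:8]=[C:5](\c1cccc([N+](=O)[O-])c1)[O:4][SiH:1](C)C`. As drawn, from left to right, this step is a 1,3-shift of a silyl group from nitrogen to oxygen.

Read the left side with me. Si1 carries one hydrogen and two methyl groups, and its bond to the rest of the molecule runs to N8. N8 holds three neighbours: Si1, a methyl group and C5. C5 in turn holds O4 by a double bond and also bears a benzene ring with a nitro group on it. Now read the right side. Si1 is bonded to O4, with the same hydrogen and the same two methyl groups on it. N8 has kept its methyl group and has lost Si1. Between C5 and its two neighbours the drawing has changed as well: C5-O4 drops to a single bond, and N8-C5 rises to a double bond. The ring and the nitro group are drawn alike on both sides. N8 and O4 are both bonded to C5 on both sides, so the silyl group moves between two atoms that share one neighbour.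

Now you need numbers for the path that joins the two sides. Unless something else is named, an energy here is an electronic energy at B3LYP-D3(BJ)/def2-SVP in the gas phase, and a barrier is counted from the minimum at the reactant end of the path. The charges are IAO charges and the bond orders are of Wiberg's kind, in the IAO basis. Look at the distances from Si1 to O4 and to N8 on the climb. At 24% of the stretch of the path in which the bonds change the electronic energy at B3LYP-D3(BJ)/def2-SVP in the gas phase is 12.2 kcal/mol above the minimum at the reactant end of the path, with Si1-O4 at 2.21 Å (bond order 0.22), Si1-N8 at 1.90 Å (0.62). Where does the transition state lie? The transition state comes at 42% of the stretch of the path in which the bonds change. How high does the path go there? Computed, the climb comes to a barrier of 14.9 kcal/mol in electronic energy above the minimum at the reactant end of the path at B3LYP-D3(BJ)/def2-SVP in the gas phase. Beside it stands a barrier of 13.5 kcal/mol in electronic energy above the minimum at the reactant end of the path at ωB97M-V/def2-TZVP//B3LYP-D3(BJ)/def2-SVP in the gas phase. How far have the bond changes come at that point? Judged by how far the bond changes have come at the transition state, 47% on average (under 40% early, over 60% late), the transition state is central; the per cent of the stretch says where it lies on the way, which is another measure. The path has a single stage.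

Now go past the saddle point and look once more at Si1 with O4 and N8. At 74% of the stretch of the path in which the bonds change the electronic energy at B3LYP-D3(BJ)/def2-SVP in the gas phase is 10.1 kcal/mol above the minimum at the reactant end of the path, with Si1-O4 at 1.80 Å (bond order 0.63), Si1-N8 at 2.36 Å (0.19). Note that the point at 74% of that stretch is not the path's end: its energy stands 6.7 kcal/mol above the minimum at the product end of the path. The calculation gives a reaction energy of 3.4 kcal/mol in electronic energy between the minima at the two ends of the path at B3LYP-D3(BJ)/def2-SVP in the gas phase.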